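Begin with the two partners as drawn. In `C=CC[N+:5](=[CH2:6])[O-:4]` the nitrogen N5 carries three groups: the oxygen O4, the methylene carbon C6 and an allyl group. N5 is drawn positive and O4 negative, and the allyl group has a double bond of its own that bears no label. In `CN(C)/[CH:8]=[CH:9]/C#N` C8 and C9 are the two carbons of the double bond: C8 holds a dimethylamino group, C9 holds a cyano group, and each of the two also holds one hydrogen. The whole reaction as drawn is `C=CC[N+:5](=[CH2:6])[O-:4].CN(C)/[CH:8]=[CH:9]/C#N>>C=CC[N:5]1[CH2:6][C@@H:9](C#N)[C@H:8](N(C)C)[O:4]1`.

As drawn, from left to right, this step is a 1,3-dipolar cycloaddition of a nitrone to an alkene.

Reading across the arrow, C6 becomes bonded to C9 and O4 becomes bonded to C8. These two bonds form, and they close a ring of five atoms, N5, C6, C9, C8 and O4, in `C=CC[N:5]1[CH2:6][C@@H:9](C#N)[C@H:8](N(C)C)[O:4]1`. C6-N5 drops to a single bond, and C9-C8 drops to a single bond. In the product N5 and O4 are drawn neutral, the allyl group stays on N5, the cyano group stays on C9 and the dimethylamino group stays on C8. C8 and C9 are drawn there with a defined configuration. The transition state in the calculation is endo, with the cyano group as the reference group, and its reacting atoms form a ring of five atoms.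

Three things stay open in the drawing: the height of the path, the place of the transition state on it, and the progress of the two forming bonds there. Throughout, the charges are IAO charges and the bond orders are of Wiberg's kind, in the IAO basis. For the energies, unless something else is named, barriers are counted from the complex of the two partners and given in electronic energy, in the gas phase, at B3LYP-D3(BJ)/def2-SVP. The atoms to watch along the path are C6 and C9, then O4 and C8. 4% into the stretch of the path in which the bonds change, the electronic energy at B3LYP-D3(BJ)/def2-SVP in the gas phase stands at 8.4 kcal/mol above the complex of the two partners; C6-C9 is 2.66 Å long (bond order 0.05), O4-C8 is 2.47 Å long (0.07).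

Where along the path does the transition state lie? The transition state lies at 49% of the stretch of the path in which the bonds change. How high does it stand? The calculation arrives at a barrier of 19.5 kcal/mol in electronic energy above the complex of the two partners at B3LYP-D3(BJ)/def2-SVP in the gas phase. Beside it stands a barrier of 19.6 kcal/mol in electronic energy above the complex of the two partners at ωB97M-V/def2-TZVP//B3LYP-D3(BJ)/def2-SVP in the gas phase. How far have the two forming bonds come at that saddle point, and is it early or late? Early or late is judged here by the bond orders: on average the two forming bonds have come 42% of their way at the transition state (early under 40%, late over 60%), which makes it central; the place on the way, in per cent of the stretch, is a second measure. The path runs in one stage.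

The bonds to read once more are C6-C9 and O4-C8. 99% into the stretch of the path in which the bonds change, the electronic energy at B3LYP-D3(BJ)/def2-SVP in the gas phase stands at 3.1 kcal/mol below the complex of the two partners; C6-C9 is 1.58 Å long (bond order 0.93), O4-C8 is 1.57 Å long (0.81). The point at 99% of that stretch is not the path's end: its energy stands 3.9 kcal/mol above the minimum at the product end of the path. The step has a -7.0 kcal/mol reaction energy in electronic energy between the minima at the two ends of the path at B3LYP-D3(BJ)/def2-SVP in the gas phase. B3LYP-D3(BJ)/def2-SVP puts this step's reaction energy too high: on the same geometries ωB97M-V/def2-TZVP gives -17.8 kcal/mol.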